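The bonds to be made and broken stand in the labelled reaction `CC(=O)N(C)[C:8](=[CH2:4])[CH2:6][O:5][C:7](C(F)(F)F)=[NH:3]>>CC(=O)N(C)[C:8]([CH2:4][NH:3][C:7](C(F)(F)F)=[O:5])=[CH2:6]`: N3-C4 forms between the imine nitrogen and the methylene end of the alkene, and O5-C6 breaks between the imidate oxygen and the methylene carbon of the allyl part. The reactant is an imidate. Its carbon C7 carries a trifluoromethyl group, a single bond to O5 and a double bond to N3, which bears one hydrogen. O5 leads to C6, a methylene carbon joined to C8, and C8 is double-bonded to C4, a terminal methylene. C8, the middle carbon of the allyl part, also bears an amide nitrogen with a methyl group and an acetyl group. At the saddle point the atoms N3, C7, O5, C6, C8 and C4 form a ring of six atoms, in the chair shape. In the same step C7-O5 rises to a double bond and N3-C7 drops to a single bond, while C6-C8 rises to a double bond and C8-C4 drops to a single bond. The product is an isomer of the reactant and an amide: C7 now bears O5 as its carbonyl oxygen, N3 bears C4, C7 and one hydrogen, C4 is a methylene carbon between N3 and C8, and C6 is the terminal methylene of the new alkene.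

The numbers of 33 reactions of our own computing, each, as drawn, a [3,3]-sigmatropic rearrangement of an allylic imidate to an amide (the Overman type), stand together on a card (a summary in numbers, counted over reactions of one class) of this reaction's class; they all start from an allyl trifluoroacetimidate with a group on the middle carbon, or an (E) or (Z) group on the far end carbon of the allyl part, or an allyl trichloroacetimidate with an (E) group on the far end carbon of the allyl part; the card takes, of each reaction, the path that passes through a chair-shaped saddle point. Electronic energies throughout, at ωB97M-V/def2-TZVP//B3LYP-D3(BJ)/def2-SVP in the gas phase; barriers are measured from the minimum at the reactant end of the path. From 27.9 kcal/mol to 38.6 kcal/mol run the middle eight tenths of the card's barriers; the median of all is 34.1 kcal/mol. Tried on its own members, each left out in turn, the median of the others misses the calculated barrier by 3.8 kcal/mol on the mean; 33% of these estimates lie within two kcal/mol. Estimated from the other members alone, this reaction's barrier is 33.8 kcal/mol. For this reaction the calculation gives a barrier of 38.0 kcal/mol. Held against the range that eight in ten of the card's barriers fill, this barrier lies inside it. The estimate missed by 4.2 kcal/mol, too low; that is about as large as the card's mean error of 3.8 kcal/mol. At the saddle point, in eight of ten of the card's reactions N3-C4 measures between 2.18 Å and 2.26 Å; the card's estimate is 2.22 Å, the calculated length 2.20 Å; in eight of ten of the card's reactions O5-C6 measures between 1.96 Å and 2.05 Å; the card's estimate is 2.01 Å, the calculated length 2.06 Å.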